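In `CCO[C@@H](C)[CH:8]=[O+:6][BH3-:5]>>CCO[C@@H](C)[CH2:8][O:6][BH2:5]` one bond has to be made, H5-C8, and one has to be broken, B5-H5: the hydrogen H5 moves from boron B5 over to carbon C8. The starting molecule is the adduct of borane and an aldehyde, in which the formyl oxygen O6 is bonded to boron B5; as drawn, O6 carries a formal positive charge and B5 a formal negative one. B5 bears three hydrogens, H5 among them. C8, the formyl carbon, is doubly bonded to O6 and bears one hydrogen of its own. Next to C8 stands a stereocentre carbon with a methyl group, an ethoxy group and one hydrogen. The product is a neutral alkoxyborane: C8 now bears two hydrogens, the former H5 among them, C8-O6 drops to a single bond, and B5 is left with two hydrogens. We have computed 37 reactions of this reaction's class ourselves and counted them into a card (a summary in numbers, counted over reactions of one class); as drawn, each of them is a hydride shift from boron to carbon in the Lewis adduct of a borane and a carbonyl compound; without exception they start from the adduct of an aldehyde whose formyl group stands on a saturated carbon, and borane or dimethylborane, and have their barrier counted from that adduct, not from the free reactants. A barrier counts from the minimum at the reactant end of the path; all energies are electronic, at ωB97M-V/def2-TZVP//B3LYP-D3(BJ)/def2-SVP in the gas phase. From 11.0 kcal/mol to 14.1 kcal/mol run the middle eight tenths of the card's barriers; the median of all is 13.3 kcal/mol. Estimating each member by the median of all the others gives a mean absolute error of 0.9 kcal/mol, and 86% of the members come out within two kcal/mol. Without this reaction in the count the card's median, its estimate, is 13.3 kcal/mol. This reaction's calculated barrier is 13.8 kcal/mol. That lies inside the span of the card's middle eight tenths. Estimate and calculation lie 0.5 kcal/mol apart, the estimate too low; on the mean the card errs by 0.9 kcal/mol, so this miss is the smaller. At the saddle point, H5-C8: between 1.94 Å and 2.12 Å in eight of ten of the card's reactions, 2.08 Å by the card's estimate, 2.05 Å in the calculation; B5-H5: between 1.24 Å and 1.26 Å in eight of ten of the card's reactions, 1.24 Å by the card's estimate, 1.25 Å in the calculation.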